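`[H]/N=C1\OC[C@@H:9]1[NH2:7]`

Three atoms make up the ring in which the bonds change at the saddle point: C9, H9 and N7. What has to be known about them before any energy is asked for? The reactant `[H]/N=C1\OC[C@@H:9]1[NH2:7]` carries H9 on the ring carbon C9, and the amino nitrogen N7 is bonded directly to that same carbon. In the product `N=C1OC[C-:9]1[NH3+:7]` the hydrogen stands on the nitrogen. So C9-H9 breaks and N7-H9 forms, and the hydrogen passes between two atoms that are already neighbours. As drawn, the product bears a formal negative charge on C9 and a formal positive charge on N7, where the reactant has no formal charges at all.

What does such a shift cost, and by which convention is the cost counted? For what comes next, the level is B3LYP-D3(BJ)/def2-SVP in the gas phase and the energies are given in electronic energy, unless something else is named; a barrier is counted from the minimum at the reactant end of the path. The saddle point and the minima on both sides of it were optimised at that level, and every other level is a single point on those geometries.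

How high is the climb at the geometry's own level? The calculation gives a 74.3 kcal/mol barrier in electronic energy above the minimum at the reactant end of the path at B3LYP-D3(BJ)/def2-SVP in the gas phase. And where does the path end? The calculation gives a reaction energy of 49.5 kcal/mol in electronic energy between the minima at the two ends of the path at B3LYP-D3(BJ)/def2-SVP in the gas phase.

A sceptic now asks how firmly these numbers are tied to the level. Take the same functional with the dispersion term left out. The calculation then gives a 74.2 kcal/mol barrier in electronic energy above the minimum at the reactant end of the path at B3LYP/def2-SVP//B3LYP-D3(BJ)/def2-SVP in the gas phase, and beside it a reaction energy of 49.8 kcal/mol in electronic energy between the minima at the two ends of the path at B3LYP/def2-SVP//B3LYP-D3(BJ)/def2-SVP in the gas phase. What does the term itself do to the barrier? By the calculation, at B3LYP-D3(BJ)/def2-SVP, in electronic energy, the D3(BJ) dispersion term moves the barrier, counted from the minimum at the reactant end of the path, by 0.1 kcal/mol, which counts as about the same.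

Next comes the other functional with the other basis set. Here the calculation gives a 74.6 kcal/mol barrier in electronic energy above the minimum at the reactant end of the path at M06-2X/def2-TZVP//B3LYP-D3(BJ)/def2-SVP in the gas phase. For the two ends of the path it gives a reaction energy of 48.9 kcal/mol in electronic energy between the minima at the two ends of the path at M06-2X/def2-TZVP//B3LYP-D3(BJ)/def2-SVP in the gas phase. How does that barrier stand against the one at the geometry's own level? According to the calculation, going from B3LYP-D3(BJ)/def2-SVP to M06-2X/def2-TZVP//B3LYP-D3(BJ)/def2-SVP, in electronic energy in the gas phase, moves the barrier, counted from the minimum at the reactant end of the path, by 0.3 kcal/mol, which counts as about the same.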